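The bonds to be made and broken stand in `C[CH2:5]/[CH:7]=[N:9]\[C:1](N)=[CH2:4]>>C[CH2:5][CH2:4][C:1](N)=[N+:9]=[CH-:7]`: C5-C4 forms and C5-C7 breaks. The ethyl group leaves C7 and arrives on C4, the methylene end of the reactant. In the same step C1-C4 drops to a single bond and C1-N9 rises to a double bond. C7 keeps its hydrogen and stays doubly bonded to N9, C1 keeps its amino group, and the product carries a formal positive charge on N9 and a formal negative charge on C7.

The saddle point of this step and the minima on both sides were optimised at B3LYP-D3(BJ)/def2-SVP in the gas phase. Every other level here is a single point on those geometries. How high is the barrier at the geometry's own level? What follows is electronic energy at B3LYP-D3(BJ)/def2-SVP in the gas phase wherever nothing else is named, with each barrier counted from the minimum at the reactant end of the path. For the step as drawn, the calculation finds an 86.0 kcal/mol barrier in electronic energy above the minimum at the reactant end of the path at B3LYP-D3(BJ)/def2-SVP in the gas phase.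

The next level keeps the basis set and carries another name for the functional. What barrier does it give for this saddle point? On those geometries the calculation has an 87.2 kcal/mol barrier in electronic energy above the minimum at the reactant end of the path at B3LYP/def2-SVP//B3LYP-D3(BJ)/def2-SVP in the gas phase.

The last level differs in functional and in basis set. What does it give? On the same geometries there stands a 91.4 kcal/mol barrier in electronic energy above the minimum at the reactant end of the path at ωB97M-V/def2-TZVP//B3LYP-D3(BJ)/def2-SVP in the gas phase.

Now the reaction energies, in the same order of levels. The step as optimised has a reaction energy in electronic energy between the minima at the two ends of the path at B3LYP-D3(BJ)/def2-SVP in the gas phase that comes to 27.4 kcal/mol. On those geometries the next level brings a reaction energy in electronic energy between the minima at the two ends of the path at B3LYP/def2-SVP//B3LYP-D3(BJ)/def2-SVP in the gas phase that comes to 27.3 kcal/mol. On the same geometries the last level brings a reaction energy in electronic energy between the minima at the two ends of the path at ωB97M-V/def2-TZVP//B3LYP-D3(BJ)/def2-SVP in the gas phase that comes to 30.8 kcal/mol.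

How far does the barrier at each of the other levels stand from the one at the geometry's own level? Taking the levels in the same order, in electronic energy in the gas phase, the change from B3LYP-D3(BJ)/def2-SVP to B3LYP/def2-SVP//B3LYP-D3(BJ)/def2-SVP raises the barrier, counted from the minimum at the reactant end of the path, by 1.2 kcal/mol. And for the remaining level, in electronic energy in the gas phase, the change from B3LYP-D3(BJ)/def2-SVP to ωB97M-V/def2-TZVP//B3LYP-D3(BJ)/def2-SVP raises the barrier, counted from the minimum at the reactant end of the path, by 5.4 kcal/mol.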